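What can be read off the drawings before any energy is asked for? The diene `C=CC(=C)CCC` meets one of two alkenes, the nitro alkene `C=C[N+](=O)[O-]` or the formyl alkene `C=CC=O`. The reaction of the nitro member, as drawn, is `CCC[C:7]([CH:4]=[CH2:1])=[CH2:5].O=[N+]([O-])[CH:2]=[CH2:8]>>CCC[C:7]1=[CH:4][CH2:1][CH2:8][C@@H:2]([N+](=O)[O-])[CH2:5]1`. The group that varies sits on C2, an atom that gains a bond, and C8 at the other end of that alkene is a bare methylene end. The propyl chain stands on C7, next to C5. Two bonds form, C1-C8 and C5-C2, and a ring of six atoms closes. C4-C7 rises to a double bond, while C1-C4, C7-C5 and C8-C2 each drop to a single bond. The rest of the two reactions is drawn alike.

What should the swap of one group on C2 do? The forecaster reasoned that the formyl group would be a good acceptor and the nitro group a stronger one. The forecaster reasoned that the nitro alkene would be the more electron-poor, and it reasoned that its empty orbital would sit closer to the filled orbital of the diene. It expected the nitro member to have the lower barrier, and it expected a margin typical of the step from an aldehyde acceptor to a nitro acceptor.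

The setting, unless another is named: electronic energy, ωB97M-V/def2-TZVP//B3LYP-D3(BJ)/def2-SVP, the gas phase, with a barrier measured from the separated molecules. The blind forecast that the nitro member would have the lower barrier holds: the barrier in electronic energy above the separated molecules at ωB97M-V/def2-TZVP//B3LYP-D3(BJ)/def2-SVP in the gas phase for the nitro member, 15.1 kcal/mol, is lower than that for the formyl member, 17.5 kcal/mol. The blind forecast of 3.0 kcal/mol for the gap by which the nitro member would lie below the other, both barriers taken in electronic energy above the separated molecules at ωB97M-V/def2-TZVP//B3LYP-D3(BJ)/def2-SVP in the gas phase, came out 0.6 kcal/mol too large, which counts as a hit.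

What does the swap of groups come to, from one member to the other? The barrier in electronic energy above the separated molecules at ωB97M-V/def2-TZVP//B3LYP-D3(BJ)/def2-SVP in the gas phase of the nitro member lies 2.4 kcal/mol below that of the formyl member.

Now the transition states, each an exo ring of six reacting atoms, with the carbonyl group of the formyl member s-cis. The group stands on C2. The bond to ask about next is C5-C2, and then C1-C8. How far has each of them come in each member? Bond orders are Wiberg bond orders in the IAO basis, at B3LYP-D3(BJ)/def2-SVP. The two members are about the same in the mean share of their change in bond order that the two forming bonds have made, the share of its change in bond order that C1-C8 has made and the share of its change in bond order that C5-C2 has made, all at the transition state.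

Where on the path do the two members stand at that point? The transition state is early in both members. Which of the two forming bonds stands further along in the formyl member? C1-C8 is further along than C5-C2 at the transition state of the formyl member. How evenly do the two bonds change in each member? The synchronicity at the transition state of the formyl member, 0.70, is smaller than that at the transition state of the nitro member, 0.76.

Where does the step end? The reaction energy in electronic energy between the separate, relaxed molecules of the two sides at ωB97M-V/def2-TZVP//B3LYP-D3(BJ)/def2-SVP in the gas phase for the nitro member, -52.5 kcal/mol, is lower than that for the formyl member, -46.7 kcal/mol.

One doubt remains: how much of the difference between the barriers hangs on the method used for the energies? The barrier in electronic energy above the separated molecules at B3LYP-D3(BJ)/def2-SVP in the gas phase for the nitro member, 7.9 kcal/mol, is lower than that for the formyl member, 10.3 kcal/mol.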